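`CS[C:1]([O:2][CH2:8][C:9](F)=[CH2:6])=[S:3]`

The carbon C1 carries a methylthio group, a double bond to S3 and a single bond to O2. O2 bears the methylene carbon C8, and C8 is joined to C9. C9 carries a fluorine and a double bond to the terminal methylene carbon C6. The step as drawn is `CS[C:1]([O:2][CH2:8][C:9](F)=[CH2:6])=[S:3]>>CS[C:1](=[O:2])[S:3][CH2:6][C:9](F)=[CH2:8]`. As drawn, from left to right, this step is a concerted [3,3] rearrangement of an O-allylic thiono compound to the S-allylic thiolo compound. Two bonds are at stake as drawn: S3-C6 forms and O2-C8 breaks. Meanwhile C1-O2 rises to a double bond, S3-C1 drops to a single bond, C8-C9 rises to a double bond and C9-C6 drops to a single bond. At the transition state the reacting atoms form a ring of six atoms, arranged as a boat.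

The forecaster reasoned that the methylthio group would stabilize positive character at C1 during the loosening of O2-C8. It reasoned that large sulfur would form its bond to carbon at long distance. The forecaster concluded that O2-C8 would change before S3-C6. The forecaster expected the boat arrangement to push the barrier above that of a chair-like one. It judged that a stretched O2-C8, an open S3-C6 contact and a partly reorganized allyl fragment would put the transition state near the middle of the path. A single saddle point and no intermediate should mean a path in one stage.

What follows is electronic energy at B3LYP-D3(BJ)/def2-SVP in the gas phase wherever nothing else is named, with each barrier counted from the minimum at the reactant end of the path. By bond order is meant the Wiberg bond order in the IAO basis. The contacts to watch are S3-C6 and O2-C8: 2% into the stretch of the path in which the bonds change, the electronic energy at B3LYP-D3(BJ)/def2-SVP in the gas phase stands at 18.0 kcal/mol above the minimum at the reactant end of the path; S3-C6 is 2.78 Å long (bond order 0.05), O2-C8 is 1.51 Å long (0.84).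

Where does the transition state lie? The transition state lies at 35% of the stretch of the path in which the bonds change. As for its position, the blind forecast that the transition state would be central holds: the two forming and breaking bonds have made 42% of their change in bond order at the transition state, on average: by that measure (under 40% early, over 60% late) it is central; where it lies on the way, in per cent of the stretch, is another measure.

How high is the saddle point? The climb comes out as a 34.4 kcal/mol barrier in electronic energy above the minimum at the reactant end of the path at ωB97M-V/def2-TZVP//B3LYP-D3(BJ)/def2-SVP in the gas phase. The same saddle point also gives a 28.8 kcal/mol barrier in electronic energy above the minimum at the reactant end of the path at B3LYP-D3(BJ)/def2-SVP in the gas phase. The blind forecast of 31.0 kcal/mol for the barrier in electronic energy above the minimum at the reactant end of the path at B3LYP-D3(BJ)/def2-SVP in the gas phase came out 2.2 kcal/mol too high.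

Beyond the saddle point, S3-C6 and O2-C8 are again the bonds to look at: 49% into the stretch of the path in which the bonds change, the electronic energy at B3LYP-D3(BJ)/def2-SVP in the gas phase stands at 26.7 kcal/mol above the minimum at the reactant end of the path; S3-C6 is 2.46 Å long (bond order 0.49), O2-C8 is 2.07 Å long (0.23). The point at 49% of that stretch is not the path's end: its energy stands 38.6 kcal/mol above the minimum at the product end of the path. The calculation gives a -11.9 kcal/mol reaction energy in electronic energy between the minima at the two ends of the path at B3LYP-D3(BJ)/def2-SVP in the gas phase.

Do the two bonds change together or one after the other? O2-C8 is half changed at 33% of the stretch of the path in which the bonds change, and S3-C6 is half changed at 49% of that stretch. At the transition state, O2-C8 is further along than S3-C6. The blind forecast that O2-C8 would change before S3-C6 along the path has the numbers leaning in its favor: they put O2-C8 ahead, though not by enough on every measure for a firm call. The forecast that the path would run in one stage holds: along the path the bonds change in one stage.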